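`Clc1ccc([C:3]([CH:6]=[C:10]=[O:1])=[O:4])cc1.[CH:5]#[CH:7]`

The structures as drawn already say much about the reacting atoms. C3 carries the chlorophenyl group and the carbonyl oxygen O4. Next to C3 stands C6, a carbon with one hydrogen, and C6 is bonded to the ketene carbon C10, which carries O1. The partner has one hydrogen on each of C5 and C7 and no other group. The reaction as drawn is `Clc1ccc([C:3]([CH:6]=[C:10]=[O:1])=[O:4])cc1.[CH:5]#[CH:7]>>Clc1ccc(-[c:3]2[cH:6][c:10](=[O:1])[cH:7][cH:5][o:4]2)cc1`.

As drawn, from left to right, this step is a [4+2] cycloaddition of an alpha-oxoketene with an alkyne to a 4H-pyran-4-one.

Two bonds form, O4-C5 and C10-C7. The product carries a six-membered ring. In the drawing O4-C3 drops to a single bond, C3-C6 rises to a double bond, C6-C10 drops to a single bond, and the triple bond C5-C7 drops to a double bond.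

From the structures one would expect the two ends of the chain from O4 to C10 to behave differently. The forecaster reasoned that C10 would be the most electrophilic site and the natural point of attack for the alkyne. It reasoned that O4 would be a weak nucleophile, and that its bond to C5 would form only once carbon-carbon bonding had polarized the alkyne. C10-C7 should therefore change before O4-C5, with no separate intermediate between them. The forecaster concluded that the path should run in one stage through one transition state. It expected that transition state to lie about midway between the two ends. The forecaster judged acetylene a poor partner for lack of any group to stabilize positive charge at C5. It expected the electrophilic ketene carbon to ease the barrier.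

Unless something else is named, an energy here is an electronic energy at B3LYP-D3(BJ)/def2-SVP in the gas phase, and a barrier is counted from the complex of the two partners. By bond order is meant the Wiberg bond order in the IAO basis.

Where does the transition state lie on the way? The transition state comes at 32% of the stretch of the path in which the bonds change. Looking at the pairs O4, C5 and C10, C7, 32% into the stretch of the path in which the bonds change, the electronic energy at B3LYP-D3(BJ)/def2-SVP in the gas phase stands at 20.0 kcal/mol above the complex of the two partners; O4-C5 is 2.18 Å long (bond order 0.19), C10-C7 is 2.08 Å long (0.33). As to where this lies between the two ends, the blind forecast that the transition state would be central does not hold: the two forming bonds have made 24% of their change in bond order at the transition state, on average: by that measure (under 40% early, over 60% late) it is early; where it lies on the way, in per cent of the stretch, is another measure.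

How high is this saddle point? The calculation gives a 25.9 kcal/mol barrier in electronic energy above the complex of the two partners at ωB97M-V/def2-TZVP//B3LYP-D3(BJ)/def2-SVP in the gas phase. The path's own figure is a 20.0 kcal/mol barrier in electronic energy above the complex of the two partners at B3LYP-D3(BJ)/def2-SVP in the gas phase. The blind forecast of 26.0 kcal/mol for the barrier in electronic energy above the complex of the two partners at B3LYP-D3(BJ)/def2-SVP in the gas phase was 6.0 kcal/mol too high.

Do O4-C5 and C10-C7 change together or one after the other? The blind forecast that C10-C7 would change before O4-C5 along the path has the numbers leaning its way: they put C10-C7 ahead, though not by enough on every measure for a firm call. C10-C7 reaches half of its change at 46% of the stretch of the path in which the bonds change, and O4-C5 reaches half of its change at 57% of that stretch. The blind forecast that the path would run in one stage holds: along the path the bonds change in one stage.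

Then, at O4-C5 and C10-C7, 99% into the stretch of the path in which the bonds change, the electronic energy at B3LYP-D3(BJ)/def2-SVP in the gas phase stands at 43.2 kcal/mol below the complex of the two partners; O4-C5 is 1.47 Å long (bond order 1.00), C10-C7 is 1.51 Å long (1.02). At 99% of that stretch the path is not yet at its end: the energy there lies 15.7 kcal/mol above the minimum at the product end of the path. The calculation gives a reaction energy in electronic energy between the minima at the two ends of the path at B3LYP-D3(BJ)/def2-SVP in the gas phase that comes to -58.9 kcal/mol.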